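The forecaster had the two drawn structures, the list of bonds that change, the boat shape of the ring of six reacting atoms, and the method to be used. It had no energy, no distance and no bond order from the calculation. Everything it said had to come from looking at `Cl/[CH:6]=[CH:1]/[CH2:5][O:7][CH:2]=[CH2:9]` and at `Cl[C@@H:6]([CH2:9][CH:2]=[O:7])[CH:1]=[CH2:5]`.

What the drawings show is simple enough. O7 links an allyl piece and a vinyl piece. The allyl piece runs from C5 through C1 to C6, and C6 carries the chlorine. The vinyl piece is C2 and C9. In the product C9-C6 is a new bond, and O7-C5 breaks. C2-O7 rises to a double bond and becomes the aldehyde group. C5-C1 rises to a double bond and becomes the terminal alkene. C9-C2 drops to a single bond, and C1-C6 drops to a single bond. Six atoms take part, so the reacting atoms close a ring.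

On the barrier, the forecaster reasoned that the chlorine on C6 would pull in two opposite directions. It expected the net effect of the halogen to be no more than a slight rise. The forecaster saw no strong push from any other group, so it expected the ordinary range for a thermal rearrangement of this kind. It thought the boat should cost something extra over the chair, and it expected its guess to sit above the ordinary range by that amount.

On the geometry, the forecaster pictured a transition state in which the carbon-oxygen bond would already be stretched while the new carbon-carbon bond would still be long. It thought the boat should be the more open of the two shapes, and it guessed both distances on that footing. The forecaster argued that bond breaking would run further than bond making and that the reaction should release energy, so it expected a transition state before the midpoint and called it early.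

Now the calculation, geometry first. At the start it gives O7-C5 at 1.42 Å at the reactant end of the path. The saddle point shows lengths of 2.40 Å for C9-C6 and 2.01 Å for O7-C5 at the transition state. The path finishes with C9-C6 at 1.53 Å at the product end of the path. To judge how far each bond has come one needs bond orders, and here bond orders are Wiberg bond orders in the IAO basis and charges are IAO charges, at B3LYP-D3(BJ)/def2-SVP. The calculation gives a C9-C6 bond order of 0.30 at the transition state and an O7-C5 bond order of 0.36. Put as progress, C9-C6 stands at 30% of its change in bond order, while O7-C5 stands at 61% of its change in bond order. The four bonds along the sides of the ring can be asked about in the same way. The calculation gives a C2-O7 bond order of 1.44, a C5-C1 bond order of 1.44 and a C9-C2 bond order of 1.49. The remaining side shows a C1-C6 bond order of 1.47. For the making and breaking pair, the two forming and breaking bonds have made 46% of their change in bond order on average. As for the sequence, along the path O7-C5 changes before C9-C6, and the path runs in one stage.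

The charges say where electron density goes as the ether bond opens. The calculation has O7 with a charge of -0.33 e at the reactant end of the path and C5 with a charge of -0.04 e. At the saddle point it has O7 with a charge of -0.42 e at the transition state and C5 with a charge of -0.13 e.

Then the energies. A word on the convention: unless something else is named, an energy here is an electronic energy at ωB97M-V/def2-TZVP on geometries from B3LYP-D3(BJ)/def2-SVP in the gas phase, and a barrier is counted from the minimum at the reactant end of the path. This step's numbers are for its boat transition state. The climb comes out as a 38.1 kcal/mol barrier in electronic energy above the minimum at the reactant end of the path at ωB97M-V/def2-TZVP//B3LYP-D3(BJ)/def2-SVP in the gas phase. From end to end the calculation gives a reaction energy of -17.1 kcal/mol in electronic energy between the minima at the two ends of the path at ωB97M-V/def2-TZVP//B3LYP-D3(BJ)/def2-SVP in the gas phase.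

That leaves the four guesses, taken one at a time. On the new carbon-carbon bond, the blind forecast of 2.25 Å for C9-C6 at the transition state came out 0.15 Å too short, which counts as a hit. On the ether bond, the forecast of 1.90 Å for O7-C5 came out 0.11 Å too short, which counts as a hit. On where the saddle point lies along the path, the blind forecast that the transition state would be early does not hold: the transition state is central. On the height of the climb, the blind forecast of 32.0 kcal/mol for the barrier in electronic energy above the minimum at the reactant end of the path at ωB97M-V/def2-TZVP//B3LYP-D3(BJ)/def2-SVP in the gas phase came out 6.1 kcal/mol too low.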